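Let me read the drawing before anything else. Here is the methoxymethyl member as drawn: `COC[C:8](/[CH:5]=[N:9]/C)=[CH:1]/[O:2][SiH:6](C)C>>COC/[C:8](=[CH:5]/[N:9](C)[SiH:6](C)C)[CH:1]=[O:2]`. Here is the reactant of the methyl member: `C/N=C/C(C)=C\O[SiH](C)C`.

O2 sits on C1 and carries Si6. Si6 bears two methyl groups and a hydrogen. N9 sits on C5 and bears a methyl group of its own. C1 and C5 both hang on C8.

I commit to the change. Si6 moves from O2 to N9. N9-Si6 forms. O2-Si6 breaks. C1-O2 rises to a double bond and N9-C5 drops to a single bond. C5-C8 rises to a double bond and C8-C1 drops to a single bond.

The group that varies stands on C8: methyl in one member, methoxymethyl in the other. It sits on none of O2, N9 and Si6. C8 is two bonds away from O2 and two bonds away from N9.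

What would a group on C8 do? The forecaster reasoned that the methoxymethyl group would pull density out of the chain through its ether oxygen. That should leave N9 a weaker nucleophile toward silicon and raise the barrier. The forecaster expected O2 to become a better leaving group, and that would partly cancel the first effect. The forecaster mistakenly pictured the ether oxygen touching silicon in the lowest reactant conformer, though the methoxymethyl group lies trans to O2 across the C8-C1 double bond and cannot reach Si6, and it reasoned that losing this supposed contact at the transition state would raise the barrier again. The forecaster concluded that the methyl member would have the lower barrier, with a gap just outside what it would call equal.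

Energies are given in electronic energy at ωB97M-V/def2-TZVP//B3LYP-D3(BJ)/def2-SVP in the gas phase, unless something else is named, and a barrier is counted from the reactant at its lowest located minimum. The blind forecast that the methyl member would have the lower barrier does not hold: the barrier in electronic energy above the reactant at its lowest located minimum at ωB97M-V/def2-TZVP//B3LYP-D3(BJ)/def2-SVP in the gas phase for the methyl member, 7.5 kcal/mol, is higher than that for the methoxymethyl member, 4.1 kcal/mol. Now the size of the gap. The blind forecast of 1.3 kcal/mol for the gap by which the methyl member would lie below the other, both barriers taken in electronic energy above the reactant at its lowest located minimum at ωB97M-V/def2-TZVP//B3LYP-D3(BJ)/def2-SVP in the gas phase, came out 4.7 kcal/mol too large. I go from one member to the other. The barrier in electronic energy above the reactant at its lowest located minimum at ωB97M-V/def2-TZVP//B3LYP-D3(BJ)/def2-SVP in the gas phase of the methoxymethyl member lies 3.4 kcal/mol below that of the methyl member.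

I open each transition state now. My questions are the two silicon bonds, N9-Si6 and O2-Si6. By bond order is meant the Wiberg bond order in the IAO basis, by charge the IAO charge, at B3LYP-D3(BJ)/def2-SVP. I take the methyl member. At the transition state of the methyl member, O2-Si6 is less advanced than N9-Si6. Then the methoxymethyl member. N9-Si6 is further along than O2-Si6 at the transition state of the methoxymethyl member.

Where on the path do the two saddle points sit? The transition state is central in both members.

I put the progress of both bonds and the charges on N9, O2 and Si6 side by side. The two members are about the same in the share of its change in bond order that N9-Si6 has made, the share of its change in bond order that O2-Si6 has made, the charge on N9, the charge on O2 and the charge on Si6, all at the transition state.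

Now the end of the step, with Si6 on N9. The reaction energy in electronic energy between the separate, relaxed molecules of the two sides at ωB97M-V/def2-TZVP//B3LYP-D3(BJ)/def2-SVP in the gas phase for the methoxymethyl member, 1.0 kcal/mol, is lower than that for the methyl member, 4.4 kcal/mol.

One comparison remains. The barrier in electronic energy above the reactant at its lowest located minimum at B3LYP-D3(BJ)/def2-SVP in the gas phase for the methoxymethyl member, 3.5 kcal/mol, is lower than that for the methyl member, 4.8 kcal/mol.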